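How high is the barrier of this step, when one saddle point can be quoted as several different numbers?

Let us begin with the reaction as drawn: `C[C:2]#[CH:4].COc1ccc([S:7][OH:5])cc1>>COc1ccc([S@@:7](/[CH:4]=[CH:2]/C)=[O:5])cc1`. In the alkyne, C2 carries the methyl group and C4 carries a hydrogen. On the other side, S7 sits on a benzene ring with a methoxy group para to it. S7 also carries O5, and O5 carries H5. Two bonds form, C2-H5 and C4-S7, and O5-H5 breaks. The triple bond C2-C4 drops to a double bond.

As drawn, from left to right, this step is a syn addition of a sulfenic acid to an alkyne over five centres, giving the vinyl sulfoxide.

From the structures one would expect the methoxy group to push electron density through the ring and make the sulfur a better nucleophile. The forecaster reasoned that the hydrogen on oxygen would be acidic and ready to transfer. It expected these two features to ease the barrier somewhat. The forecaster argued that a weak oxygen-hydrogen bond and one component of the triple bond would be traded for a strong carbon-hydrogen bond, a carbon-sulfur bond and a sulfur-oxygen double bond. It concluded that this trade would be a gain in energy.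

Some ground rules come first: unless something else is named, an energy here is an electronic energy at ωB97M-V/def2-TZVP on geometries from B3LYP-D3(BJ)/def2-SVP in the gas phase, and a barrier is counted from the separated molecules. On that footing, the calculation finds a barrier in electronic energy above the separated molecules at ωB97M-V/def2-TZVP//B3LYP-D3(BJ)/def2-SVP in the gas phase that comes to 16.6 kcal/mol.

The blind forecast of 21.0 kcal/mol for the barrier in electronic energy above the separated molecules at ωB97M-V/def2-TZVP//B3LYP-D3(BJ)/def2-SVP in the gas phase was 4.4 kcal/mol too high.

One step on, the same saddle point shows a barrier in electronic energy with zero-point energy above the separated molecules at ωB97M-V/def2-TZVP//B3LYP-D3(BJ)/def2-SVP in the gas phase that comes to 15.2 kcal/mol. Next comes a barrier in enthalpy above the separated molecules at ωB97M-V/def2-TZVP//B3LYP-D3(BJ)/def2-SVP in the gas phase that comes to 14.6 kcal/mol.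

Free energy is the next kind to look at. Here the saddle point has a barrier in free energy (harmonic, 1 atm) above the separated molecules at ωB97M-V/def2-TZVP//B3LYP-D3(BJ)/def2-SVP in the gas phase that comes to 26.3 kcal/mol.

The treatment of low modes after Grimme gives each vibration an entropy between that of a harmonic oscillator and that of a free rotor, closer to the rotor the softer the vibration, while zero-point energy and enthalpy stay harmonic. With that treatment, the saddle point has a barrier in free energy (low modes after Grimme, 1 atm) above the separated molecules at ωB97M-V/def2-TZVP//B3LYP-D3(BJ)/def2-SVP in the gas phase that comes to 26.9 kcal/mol.

The last thing to vary is the standard state. The harmonic treatment then yields a barrier in free energy (harmonic, 1 M) above the separated molecules at ωB97M-V/def2-TZVP//B3LYP-D3(BJ)/def2-SVP in the gas phase that comes to 24.4 kcal/mol. The treatment of low modes yields a barrier in free energy (low modes after Grimme, 1 M) above the separated molecules at ωB97M-V/def2-TZVP//B3LYP-D3(BJ)/def2-SVP in the gas phase that comes to 25.0 kcal/mol.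

Now for where the step leads. The path ends on a -23.0 kcal/mol reaction energy in electronic energy between the minima at the two ends of the path at ωB97M-V/def2-TZVP//B3LYP-D3(BJ)/def2-SVP in the gas phase. A second figure for the same two ends is a -16.1 kcal/mol reaction energy in electronic energy between the minima at the two ends of the path at B3LYP-D3(BJ)/def2-SVP in the gas phase. The step also has a -29.1 kcal/mol reaction energy in electronic energy between the separate, relaxed molecules of the two sides at ωB97M-V/def2-TZVP//B3LYP-D3(BJ)/def2-SVP in the gas phase.

The blind forecast of -40.0 kcal/mol for the reaction energy in electronic energy between the separate, relaxed molecules of the two sides at ωB97M-V/def2-TZVP//B3LYP-D3(BJ)/def2-SVP in the gas phase was 10.9 kcal/mol too low.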